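Start with what the drawing itself can vouch for: which groups sit on the reacting atoms and on their neighbours. The reaction as drawn is `C/[CH:1]=[CH:4]\N.C=[CH:7][N:9](C)C>>C=[CH:7][CH:1](C)[CH:4](N)[N:9](C)C`. In the first molecule a double bond joins C1 and C4; C1 carries a methyl group and C4 carries a primary amino group. In the second molecule C7 carries the dimethylamino nitrogen N9, and C7 is doubly bonded to a methylene end. On the right of the arrow, N9 sits on C4 beside the primary amino group, so C4 bears two nitrogens. C1 keeps its methyl group and now bears C7, whose double bond to the methylene end is still drawn.

Which bonds have to change? C7-C1 forms, N9-C4 forms, N9-C7 breaks, and C4-C1 drops to a single bond. The reacting atoms form a ring of four atoms at the transition state.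

What would one expect from these structures alone? The forecaster reasoned that a four-center exchange between two neutral partners would have no good orbital pathway, and that the barrier would carry the cost. It reasoned that C1 would hold a share of the amino lone-pair density and would be the nucleophilic end of its double bond. It thought that N9 would have little incentive to attack the amino-bearing C4. A carbon-carbon contact was thought to cost less, so C7-C1 should develop before N9-C7 changes. The forecaster assumed that breaking N9-C7 would be the expensive event and would come late. It expected N9-C7 to be still largely intact at the transition state, so that state should be central overall. The forecaster concluded that the path would run in two stages: carbon-carbon bond formation, then migration of the dimethylamino nitrogen onto C4.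

Each of those expectations can be put to a number, one at a time. What do the figures stand for? What follows is electronic energy at B3LYP-D3(BJ)/def2-SVP in the gas phase wherever nothing else is named, with each barrier counted from the complex of the two partners. And in what terms is the progress of a bond stated? By bond order is meant the Wiberg bond order in the IAO basis, by charge the IAO charge.

Three bonds are to be watched: the two new contacts C7-C1 and N9-C4, and the existing bond N9-C7. Where do they stand at the first point worth reading? At 1% of the stretch of the path in which the bonds change the electronic energy at B3LYP-D3(BJ)/def2-SVP in the gas phase is 25.5 kcal/mol above the complex of the two partners, with C7-C1 at 2.40 Å (bond order 0.07), N9-C4 at 2.52 Å (0.02), N9-C7 at 1.40 Å (1.06).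

How high is the saddle point that the system must cross? The calculation gives a barrier of 60.9 kcal/mol in electronic energy above the complex of the two partners at B3LYP-D3(BJ)/def2-SVP in the gas phase. Beside it stands a barrier of 63.0 kcal/mol in electronic energy above the complex of the two partners at ωB97M-V/def2-TZVP//B3LYP-D3(BJ)/def2-SVP in the gas phase. As to the height, the blind forecast of 52.0 kcal/mol for the barrier in electronic energy above the complex of the two partners at B3LYP-D3(BJ)/def2-SVP in the gas phase was 8.9 kcal/mol too low.

Where along the stretch does that saddle point lie? The transition state comes at 49% of the stretch of the path in which the bonds change. The blind forecast that the transition state would be central holds: judged by how far the bond changes have come, the transition state is central. How do the bonds compare there? C7-C1 is further along than N9-C7 at the transition state, and at the transition state, N9-C4 is less advanced than C7-C1.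

Do the three bonds change together or one after the other? The test is to ask, for each bond, where on the path the midpoint of its change falls. C7-C1 reaches half of its change at 30% of the stretch of the path in which the bonds change; N9-C4 reaches half of its change at 54% of that stretch; N9-C7 reaches half of its change at 62% of that stretch. On the sequence, the blind forecast that C7-C1 would change before N9-C7 along the path holds: along the path C7-C1 changes before N9-C7. Along the path N9-C4 lags behind C7-C1.

And how many stages does the path have? The blind forecast that the path would run in two stages does not hold: the path runs in one stage.

What remains to be looked at is the ring of four atoms beyond the saddle point, with N9-C7 as the bond to read. At 76% of the stretch of the path in which the bonds change the electronic energy at B3LYP-D3(BJ)/def2-SVP in the gas phase is 38.5 kcal/mol above the complex of the two partners, with C7-C1 at 1.53 Å (bond order 0.97), N9-C4 at 1.69 Å (0.78), N9-C7 at 1.88 Å (0.34). The point at 76% of that stretch is not the path's end: its energy stands 45.0 kcal/mol above the minimum at the product end of the path. The step has a -6.5 kcal/mol reaction energy in electronic energy between the minima at the two ends of the path at B3LYP-D3(BJ)/def2-SVP in the gas phase.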